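Let us start on the left of the board with `COC(=O)[CH:1]=[N+:7]=[N-:2]`. C1 carries one hydrogen and the ester group, and it is bonded to N7, with N2 at the end of the chain. Its partner is `C[C:8]#[C:5]c1ccccn1`: C8 carries a methyl group, and C5 carries a pyridine ring, joined through the ring carbon next to the ring nitrogen. On the right we draw `COC(=O)[C@@H:1]1[N:7]=[N:2][C:8](C)=[C:5]1c1ccccn1`, a ring of five atoms: C1, N7, N2, C8 and C5. The ester group stays on C1, the methyl group on C8 and the pyridine ring on C5.

The step drawn here, read from left to right, is a 1,3-dipolar cycloaddition of a diazo compound to an alkyne. Two bonds form, C1-C5 and N2-C8. C1-N7 drops to a single bond, and C5-C8, drawn triple on the left, is drawn double on the right.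

The saddle point and the minima on both sides are optimised at B3LYP-D3(BJ)/def2-SVP. At the saddle point the reacting atoms form a ring of five atoms. Every other level we take up is a single point on those structures. Two questions now stand on the board. How high is the barrier for this pair, and how far does the number differ from level to level?

For what comes now, the level is B3LYP-D3(BJ)/def2-SVP in the gas phase, the energies are given in electronic energy and a barrier is counted from the separated molecules, unless something else is named. The climb to the saddle point comes out as a 13.9 kcal/mol barrier at B3LYP-D3(BJ)/def2-SVP in the gas phase, in electronic energy, above the separated molecules. For the product side we write down a reaction energy of -49.4 kcal/mol at B3LYP-D3(BJ)/def2-SVP in the gas phase, in electronic energy, between the separate, relaxed molecules of the two sides.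

What do we get from the next level on our list? The calculation gives a 24.1 kcal/mol barrier at B3LYP/def2-SVP//B3LYP-D3(BJ)/def2-SVP in the gas phase, in electronic energy, above the separated molecules. Beside it we write a reaction energy of -40.0 kcal/mol at B3LYP/def2-SVP//B3LYP-D3(BJ)/def2-SVP in the gas phase, in electronic energy, between the separate, relaxed molecules of the two sides. With B3LYP-D3(BJ)/def2-SVP as the reference, B3LYP/def2-SVP//B3LYP-D3(BJ)/def2-SVP gives a barrier, counted from the separated molecules, that is 10.2 kcal/mol higher, in electronic energy in the gas phase.

We turn to a second functional and keep the basis set. What does it give for this saddle point? Here the climb comes out as a 13.4 kcal/mol barrier at PBE0-D3(BJ)/def2-SVP//B3LYP-D3(BJ)/def2-SVP in the gas phase, in electronic energy, above the separated molecules. The product side stands at a reaction energy of -57.4 kcal/mol at PBE0-D3(BJ)/def2-SVP//B3LYP-D3(BJ)/def2-SVP in the gas phase, in electronic energy, between the separate, relaxed molecules of the two sides. With B3LYP-D3(BJ)/def2-SVP as the reference, PBE0-D3(BJ)/def2-SVP//B3LYP-D3(BJ)/def2-SVP moves the barrier, counted from the separated molecules, by no more than 0.5 kcal/mol, in electronic energy in the gas phase: the two values count as about the same.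

Now we keep that functional and change the basis set. On the board goes a 16.7 kcal/mol barrier at PBE0-D3(BJ)/def2-TZVP//B3LYP-D3(BJ)/def2-SVP in the gas phase, in electronic energy, above the separated molecules. Next to it we write a reaction energy of -52.2 kcal/mol at PBE0-D3(BJ)/def2-TZVP//B3LYP-D3(BJ)/def2-SVP in the gas phase, in electronic energy, between the separate, relaxed molecules of the two sides. With B3LYP-D3(BJ)/def2-SVP as the reference, PBE0-D3(BJ)/def2-TZVP//B3LYP-D3(BJ)/def2-SVP gives a barrier, counted from the separated molecules, that is 2.8 kcal/mol higher, in electronic energy in the gas phase.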